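`C/[CH:8]=[CH:1]/[CH:3]=[CH2:7].C/[CH:4]=[CH:2]/[N+](=O)[O-]`

Two carbon-carbon bonds have to be made in this step: C7-C4 forms and C8-C2 forms, and no bond of either molecule is broken outright. The partners are `C/[CH:8]=[CH:1]/[CH:3]=[CH2:7]`, a chain in which C8, C1, C3 and C7 stand in a row, and `C/[CH:4]=[CH:2]/[N+](=O)[O-]`, in which C2 bears the nitro group and C4 a methyl group. As the ends of the four-carbon chain are joined to C4 and C2, the drawn double bonds are redistributed. C7-C3 drops to a single bond, C1-C8 drops to a single bond, and C4-C2 drops to a single bond, while C3-C1 rises to a double bond. The product `C[C@H:8]1[CH:1]=[CH:3][CH2:7][C@H:4](C)[C@H:2]1[N+](=O)[O-]` is a cyclohexene that carries a methyl group on C8, the nitro group on C2 and a methyl group on C4. At the saddle point the reacting atoms form a ring of six atoms, and its shape is endo. The stationary points were optimised at B3LYP-D3(BJ)/def2-SVP in the gas phase; the remaining levels are single points on those structures. How high is the barrier at the level of the optimisation, and what do the other levels make of it? A convention is needed for the energies: barriers are counted from the separated molecules; unless something else is named they are given in electronic energy, in the gas phase, at B3LYP-D3(BJ)/def2-SVP. The optimisation's own level yields a barrier in electronic energy above the separated molecules at B3LYP-D3(BJ)/def2-SVP in the gas phase that comes to 9.1 kcal/mol. The ring closure comes with a reaction energy of -44.4 kcal/mol in electronic energy between the separate, relaxed molecules of the two sides at B3LYP-D3(BJ)/def2-SVP in the gas phase. What does a single point give? One such calculation returns a barrier in electronic energy above the separated molecules at ωB97X-D/def2-SVP//B3LYP-D3(BJ)/def2-SVP in the gas phase that comes to 13.1 kcal/mol. As for the difference, set against B3LYP-D3(BJ)/def2-SVP, ωB97X-D/def2-SVP//B3LYP-D3(BJ)/def2-SVP raises the barrier, counted from the separated molecules, by 4.1 kcal/mol, both in electronic energy in the gas phase. The energy of the step is then a reaction energy of -52.5 kcal/mol in electronic energy between the separate, relaxed molecules of the two sides at ωB97X-D/def2-SVP//B3LYP-D3(BJ)/def2-SVP in the gas phase. The remaining single point furnishes a barrier in electronic energy above the separated molecules at M06-2X/def2-TZVP//B3LYP-D3(BJ)/def2-SVP in the gas phase that comes to 15.7 kcal/mol. Beside it stands a reaction energy of -44.5 kcal/mol in electronic energy between the separate, relaxed molecules of the two sides at M06-2X/def2-TZVP//B3LYP-D3(BJ)/def2-SVP in the gas phase. For the barrier, set against B3LYP-D3(BJ)/def2-SVP, M06-2X/def2-TZVP//B3LYP-D3(BJ)/def2-SVP raises the barrier, counted from the separated molecules, by 6.6 kcal/mol, both in electronic energy in the gas phase.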